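Which groups sit on or next to the reacting atoms of `[CH3:5][OH:1].COC(OC)/[CH:7]=[N:4]/C>>[CH2:5]=[O:1].COC(OC)[CH2:7][NH:4]C`? The alcohol is methanol: C5 is a methyl carbon, one of its three hydrogens is named H5, and O1 carries H1. In the imine, C7 is double-bonded to N4. C7 carries one hydrogen and a carbon with two methoxy groups, and N4 carries a methyl group.

The step drawn here, read from left to right, is an uncatalysed transfer of two hydrogens from an alcohol to an imine.

Which bonds change, and between which atoms? On the alcohol, H5-C5 breaks and O1-H1 breaks. On the imine, H5-C7 forms at the carbon and H1-N4 forms at the nitrogen. C5-O1 rises to a double bond, and C7-N4 drops to a single bond.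

What is new in the products? One product is formaldehyde, `[CH2:5]=[O:1]`. The other is the secondary amine `C[NH:4][CH2:7]C(OC)OC`, in which C7 now bears two hydrogens, the former H5 among them, and N4 bears the former H1, its methyl group and C7.

Both barriers are electronic energies in the gas phase, counted from the separated molecules, on geometries from B3LYP-D3(BJ)/def2-SVP. -5.9 kcal/mol: by so much this step's barrier moves from B3LYP/def2-SVP, 25.6 kcal/mol, to B3LYP-D3(BJ)/def2-SVP, 19.7 kcal/mol. Its class, 92 steps computed alike, has a median of -6.3 kcal/mol for that change, with eight of ten from -7.8 kcal/mol to -5.1 kcal/mol: this step lies inside that span. Take the barrier at B3LYP/def2-SVP of a next step computed alike and add the median of its class; the barrier at B3LYP-D3(BJ)/def2-SVP should lie within 1.5 kcal/mol of that: of the steps counted, eight of ten or more bear that out. Left as it stands, this step's 25.6 kcal/mol at B3LYP/def2-SVP lies 5.9 kcal/mol from its barrier at B3LYP-D3(BJ)/def2-SVP; with the median added the sum reads 19.3 kcal/mol and misses by 0.4 kcal/mol: within the allowance. This step is itself among the 92 steps counted. B3LYP-D3(BJ)/def2-SVP puts this step's barrier too low: on the same geometries ωB97M-V/def2-TZVP gives 30.5 kcal/mol.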